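Let us start by writing the step on the board: `CS[C:7](=[S:9])[O:1][C:6]1(C(=O)C(F)(F)F)CC[CH2:8]1>>CS[C:7]([SH:9])=[O:1].O=C(C(F)(F)F)[C:6]1=[CH:8]CC1`. The step drawn here, read from left to right, is a Chugaev elimination.

The forecaster pictured the thione sulfur S9 reaching over to H8 on the ring carbon C8. Let us look at what that picture has to work with. C7 carries S9 as a double bond, a second sulfur bearing a methyl group, and O1. O1 links C7 to C6. C6 belongs to a four-membered ring, where it stands next to C8, and it also bears the trifluoroacetyl group. That group stays on the ring in the product, which is a cyclobutene. Comparing the two sides of the board, H8-S9 forms, while H8-C8 and C6-O1 break. C8-C6 rises to a double bond, O1-C7 rises to a double bond and C7-S9 drops to a single bond. The six atoms O1, C7, S9, H8, C8 and C6 make up a ring at the transition state.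

The forecaster reasoned that the tertiary carbon C6 should ease the loosening of C6-O1, since some positive charge was expected at that carbon. Against that, the trifluoroacetyl group was expected to destabilise positive character on C6 and to raise the barrier noticeably. The forecaster also reasoned that making a cyclobutene from a cyclobutane should cost energy, and that the ring should hold H8 in a poor alignment for the cyclic arrangement. It concluded that these two effects should push the barrier above that of a simple tertiary case. The forecaster assumed that H8 would stand roughly midway between C8 and S9, with H8-C8 stretched and H8-S9 still long. It reasoned that an endothermic step to an electron-poor alkene should place the transition state around the centre of the path.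

Now to the calculation, and to the overall step. Energies are given in electronic energy at ωB97M-V/def2-TZVP//B3LYP-D3(BJ)/def2-SVP in the gas phase and a barrier is counted from the minimum at the reactant end of the path, unless something else is named. For the step as a whole we have a reaction energy that comes to 3.3 kcal/mol in electronic energy between the minima at the two ends of the path at ωB97M-V/def2-TZVP//B3LYP-D3(BJ)/def2-SVP in the gas phase.

Next comes the height of the climb. The calculation gives a barrier that comes to 38.9 kcal/mol in electronic energy above the minimum at the reactant end of the path at ωB97M-V/def2-TZVP//B3LYP-D3(BJ)/def2-SVP in the gas phase. The blind forecast of 38.0 kcal/mol for the barrier in electronic energy above the minimum at the reactant end of the path at ωB97M-V/def2-TZVP//B3LYP-D3(BJ)/def2-SVP in the gas phase turned out 0.9 kcal/mol too low, which counts as a hit.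

Let us go to the geometry, and begin at C8, where H8 starts out. The optimised structures have H8-C8 at 1.09 Å at the reactant end of the path and H8-C8 at 1.20 Å at the transition state. The forecast of 1.35 Å for H8-C8 turned out 0.15 Å too long.

Now the sulfur side of the transfer. Here we find H8-S9 at 1.35 Å at the product end of the path and H8-S9 at 1.87 Å at the transition state. The forecast of 1.65 Å for H8-S9 turned out 0.22 Å too short.

That leaves the carbon-oxygen bond on the ring. Its path runs from C6-O1 at 1.43 Å at the reactant end of the path to C6-O1 at 2.09 Å at the transition state.

Lengths are one measure, and our next ones are bond orders and charges. The bond orders are of Wiberg's kind, in the IAO basis and the charges are IAO charges, at B3LYP-D3(BJ)/def2-SVP. At the saddle point we write down H8-S9 with a bond order of 0.26 at the transition state, H8-C8 with a bond order of 0.65 and C6-O1 with a bond order of 0.27. Around the ring we also find C8-C6 with a bond order of 1.24, O1-C7 with a bond order of 1.47 and C7-S9 with a bond order of 1.30. The oxygen deserves a glance as well, and the calculation has O1 with a charge of -0.31 e at the reactant end of the path and O1 with a charge of -0.43 e at the transition state.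

How far has each bond come? C6-O1 has made 70% of its change in bond order. Meanwhile, H8-C8 has made 31% of its change in bond order, and H8-S9 has made 27% of its change in bond order. At the transition state, H8-C8 and H8-S9 are about equally far along. On average the three forming and breaking bonds stand at 42% of their change in bond order at the transition state. The blind forecast that the transition state would be central holds: the saddle point is central.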